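`CO[B:7](OC)[CH2:6][C:1](C)=[O:8]`

Two methoxy groups sit on the boron atom B7 of the reactant, and its third substituent is the methylene carbon C6, which is joined to the carbonyl carbon C1 of a ketone: `CO[B:7](OC)[CH2:6][C:1](C)=[O:8]>>CO[B:7](OC)[O:8][C:1](C)=[CH2:6]`. The step drawn here, read from left to right, is a 1,3-shift of boron from carbon to oxygen in an alpha-boryl ketone. In the reactant B7 carries three bonds, two to the oxygen atoms of the methoxy groups and one to C6. C6 bears two hydrogen atoms and has B7 and C1 as its neighbours among the heavy atoms. C1 bears a methyl group and the carbonyl oxygen O8, which is joined to C1 alone and has no bond to boron. The two methoxy groups and the methyl group stand unchanged on both sides of the arrow. Four atoms carry the change, linked in the reactant in the sequence B7, C6, C1, O8, with boron and oxygen at the two ends of that chain. At boron, B7-O8 forms and B7-C6 breaks. Along the rest of the chain, C6-C1 rises to a double bond and C1-O8 drops to a single bond. The drawn structures show no further change of bonding, and reactant and product are isomers. New in the product are the boron-oxygen bond and the terminal carbon-carbon double bond: B7 now bears three oxygen atoms, O8 bridges B7 and C1, and C6 is a methylene end.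

Gas phase, electronic energies, barriers from the reactant at its lowest located minimum; the geometries come from B3LYP-D3(BJ)/def2-SVP. At B3LYP/def2-SVP this step's barrier is 28.8 kcal/mol, at B3LYP-D3(BJ)/def2-SVP 29.2 kcal/mol: a move by +0.4 kcal/mol. Among the 41 steps of its class computed alike the median move is +0.9 kcal/mol; between +0.1 kcal/mol and +1.4 kcal/mol lie eight of ten: this step lies inside that span. What to allow for on a next step of this class computed alike: 0.8 kcal/mol around the barrier at B3LYP/def2-SVP with the class's median added, as in eight of ten or more of these steps. For this step too the sum came within the allowance: 29.7 kcal/mol, 0.5 kcal/mol from its barrier at B3LYP-D3(BJ)/def2-SVP; without the median added the miss is 0.4 kcal/mol; this step is itself among the 41 steps counted.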